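Which bonds have to be made and broken between the labelled atoms in this step, `COC(=O)[N-:8]/[N+:4](C)=[N:5]/C.N#CC[CH:7]=[CH2:2]>>COC(=O)[N:8]1[N:4](C)[N:5](C)[C@@H:7](CC#N)[CH2:2]1`?

As drawn, from left to right, this step is a 1,3-dipolar cycloaddition of an azimine to an alkene.

Two bonds form, N5-C7 and N8-C2, and each joins one molecule to the other. N5-N4 drops to a single bond, and C7-C2 drops to a single bond. The nitrogen partner is the azimine, an open chain of three nitrogen atoms. N8, at one end, bears the methoxycarbonyl group and a formal negative charge. N4, in the middle, bears a methyl group and a formal positive charge. N5, at the other end, bears a methyl group of its own. The carbon partner is an alkene with a terminal methylene carbon, C2, and C7 carries one hydrogen and the cyanomethyl group. The product is a ring of five atoms, N8, N4, N5, C7 and C2, with methyl groups on the neighbouring atoms N4 and N5, and the formal charges of the azimine are gone from it. C7 is drawn with one defined configuration.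

The geometries are those optimised in the gas phase, and a solvent model enters by single-point energies on them; one level serves throughout, B3LYP-D3(BJ)/def2-SVP, and the energies are electronic; a barrier is counted from the separated molecules. For this step the calculation gives a barrier of 6.0 kcal/mol in a conductor-like polarizable continuum model of acetonitrile and of 5.5 kcal/mol in the SMD (solvation model based on density) continuum model of acetonitrile, a shift of -0.5 kcal/mol with the change of model. With 224 steps of this class counted, the barrier shifts by a median of -0.7 kcal/mol, in eight of ten steps by -1.2 kcal/mol to -0.3 kcal/mol; this step belongs to those counted and lies within that span. When a further step of the class is taken up, the barrier in the conductor-like model of acetonitrile less 0.7 kcal/mol serves as the estimate of the one in the SMD model of acetonitrile; the margin on that is 0.5 kcal/mol, the span's greatest distance from the median; the margin is on the shift alone, not on how true either model is; the margin of this class is larger than half of its median shift (0.5 kcal/mol against 0.7 kcal/mol): in eight of ten counted steps the barrier shifts the same way, by -1.2 kcal/mol at one end and -0.3 kcal/mol at the other. Taking this step as the case, 6.0 kcal/mol less 0.7 kcal/mol is 5.3 kcal/mol; computed in the SMD model of acetonitrile, the barrier is 5.5 kcal/mol, so that 0.2 kcal/mol lies between the two, inside the margin; the barrier in the conductor-like model of acetonitrile, left as it is, lies 0.5 kcal/mol from the value computed in the SMD model of acetonitrile.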